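`COC(=O)[C:2]1=[CH:8][C@@H:9]2[C@@H](c3ncco3)C[C@H:6]1[O:4][C:3]2=O`

I start with what is drawn. C2 carries the ester group and is double-bonded to C8. C8 leads on to C9, and C9 is bonded to the carbonyl carbon C3. The oxazolyl group sits on the ring carbon next to C9. C6 is bonded to C2 and to the ring oxygen O4, and O4 closes the bridge to C3.

Here is the step: `COC(=O)[C:2]1=[CH:8][C@@H:9]2[C@@H](c3ncco3)C[C@H:6]1[O:4][C:3]2=O>>COC(=O)[C:2]1=[CH:6]C[C@H](c2ncco2)[CH:9]=[CH:8]1.O=[C:3]=[O:4]`.

The step drawn here, read from left to right, is a retro-Diels-Alder loss of carbon dioxide from the bicyclic adduct of a 2-pyrone and an alkene.

I read off the changes. C9-C3 breaks. C6-O4 breaks. So C3 leaves with both its oxygens, and O4-C3 rises to a double bond. In the ring that stays, C2-C6 rises to a double bond, C9-C8 rises to a double bond, and C8-C2 drops to a single bond.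

What should this cost? The forecaster pictured one cyclic transition state in which C6-O4 and C9-C3 would break together. The forecaster reasoned that such a pericyclic path should cost less than bond homolysis. The forecaster expected an overall release of energy. It reasoned that a strong carbon-oxygen double bond would form. It argued that the bicyclic skeleton would relax as well.

Now I need a number and a zero to count from. Barriers are counted from the reactant at its lowest located minimum; unless something else is named they are given in electronic energy, in the gas phase, at ωB97M-V/def2-TZVP//B3LYP-D3(BJ)/def2-SVP.

I commit to that count. For the saddle point the calculation gives a 38.5 kcal/mol barrier in electronic energy above the reactant at its lowest located minimum at ωB97M-V/def2-TZVP//B3LYP-D3(BJ)/def2-SVP in the gas phase.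

The blind forecast of 28.0 kcal/mol for the barrier in electronic energy above the reactant at its lowest located minimum at ωB97M-V/def2-TZVP//B3LYP-D3(BJ)/def2-SVP in the gas phase came out 10.5 kcal/mol too low.

Next I ask about the starting point. The minimum at the reactant end of the path is a zero of its own. Counted from there, I get a 38.5 kcal/mol barrier in electronic energy above the minimum at the reactant end of the path at ωB97M-V/def2-TZVP//B3LYP-D3(BJ)/def2-SVP in the gas phase.

I keep the geometries and change the level. With the saddle point and the minima on both sides kept as optimised at B3LYP-D3(BJ)/def2-SVP, the barrier in electronic energy above the reactant at its lowest located minimum in the gas phase comes to 32.1 kcal/mol at B3LYP-D3(BJ)/def2-SVP, 31.7 kcal/mol at B3LYP-D3(BJ)/6-31G(d), 40.7 kcal/mol at M06-2X/6-31G(d) and 38.5 kcal/mol at ωB97M-V/def2-TZVP.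

I take each change in turn. In electronic energy in the gas phase, the change from B3LYP-D3(BJ)/def2-SVP to B3LYP-D3(BJ)/6-31G(d)//B3LYP-D3(BJ)/def2-SVP moves the barrier, counted from the reactant at its lowest located minimum, by 0.4 kcal/mol, which counts as about the same.

Now the other functional. In electronic energy in the gas phase, the change from B3LYP-D3(BJ)/def2-SVP to M06-2X/6-31G(d)//B3LYP-D3(BJ)/def2-SVP raises the barrier, counted from the reactant at its lowest located minimum, by 8.6 kcal/mol.

The surroundings come last. Going from the gas phase to a conductor-like polarizable continuum model of toluene at B3LYP-D3(BJ)/def2-SVP, in electronic energy, moves the barrier, counted from the reactant at its lowest located minimum, by 0.4 kcal/mol, which counts as about the same.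

I try the next one. Going from the gas phase to the SMD (solvation model based on density) continuum model of toluene at B3LYP-D3(BJ)/def2-SVP, in electronic energy, moves the barrier, counted from the reactant at its lowest located minimum, by 0.3 kcal/mol, which counts as about the same.

I go on. Going from the gas phase to a conductor-like polarizable continuum model of acetonitrile at B3LYP-D3(BJ)/def2-SVP, in electronic energy, moves the barrier, counted from the reactant at its lowest located minimum, by 0.9 kcal/mol, which counts as about the same.

This is the last check. Going from the gas phase to the SMD (solvation model based on density) continuum model of acetonitrile at B3LYP-D3(BJ)/def2-SVP, in electronic energy, moves the barrier, counted from the reactant at its lowest located minimum, by 0.8 kcal/mol, which counts as about the same.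

Where does the step lead? The path ends with a reaction energy in electronic energy between the minima at the two ends of the path at ωB97M-V/def2-TZVP//B3LYP-D3(BJ)/def2-SVP in the gas phase that comes to -6.0 kcal/mol.

The separated molecules give a reaction energy in electronic energy between the separate, relaxed molecules of the two sides at ωB97M-V/def2-TZVP//B3LYP-D3(BJ)/def2-SVP in the gas phase that comes to -1.7 kcal/mol.

The blind forecast of -12.0 kcal/mol for the reaction energy in electronic energy between the separate, relaxed molecules of the two sides at ωB97M-V/def2-TZVP//B3LYP-D3(BJ)/def2-SVP in the gas phase came out 10.3 kcal/mol too low.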